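We read four bonds off the labels of `C[C:7]1(C)[C:4](=O)[CH:6]=[C:9]1[N+](=O)[O-]>>C[C:7](C)=[C:9]([N+](=O)[O-])[CH:6]=[C:4]=O`: C4-C7, C4-C6, C9-C7 and C6-C9. C4-C7 breaks. C4-C6 rises to a double bond, C9-C7 rises to a double bond, and C6-C9 drops to a single bond. That leaves us one bond to break and none to make between atoms that start apart, while the other three change their order.

Let us look at what sits where. The reactant is a four-membered ring. C7 carries the two methyl groups, C4 carries the carbonyl oxygen, C9 carries the nitro group, and C6 carries a hydrogen. In the product the ring is gone, C4 stands doubly bonded to C6 and to its oxygen, and C9 still carries the nitro group.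

As drawn, from left to right, this step is an electrocyclic ring opening of a cyclobutenone to a vinylketene.

We locate the saddle point and the minima on both sides at B3LYP-D3(BJ)/def2-SVP, and every other level on our board is a single point on those structures. How high is the barrier at the level of the geometry? What do the other levels give on the same structures, and how far does each one stand from it?

The level is B3LYP-D3(BJ)/def2-SVP in the gas phase and the energies are given in electronic energy, unless something else is named; a barrier is counted from the reactant at its lowest located minimum.

The calculation gives a 24.6 kcal/mol barrier in electronic energy above the reactant at its lowest located minimum at B3LYP-D3(BJ)/def2-SVP in the gas phase. Another basis set brings a 23.6 kcal/mol barrier in electronic energy above the reactant at its lowest located minimum at B3LYP-D3(BJ)/def2-TZVP//B3LYP-D3(BJ)/def2-SVP in the gas phase. A third basis set gives us a 24.7 kcal/mol barrier in electronic energy above the reactant at its lowest located minimum at B3LYP-D3(BJ)/6-31G(d)//B3LYP-D3(BJ)/def2-SVP in the gas phase. Then we write down a 25.1 kcal/mol barrier in electronic energy above the reactant at its lowest located minimum at B3LYP/6-31G(d)//B3LYP-D3(BJ)/def2-SVP in the gas phase. Among the other functionals, we have a 28.4 kcal/mol barrier in electronic energy above the reactant at its lowest located minimum at M06-2X/6-31G(d)//B3LYP-D3(BJ)/def2-SVP in the gas phase. The list closes with a 27.1 kcal/mol barrier in electronic energy above the reactant at its lowest located minimum at PBE0-D3(BJ)/def2-SVP//B3LYP-D3(BJ)/def2-SVP in the gas phase.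

Now the two ends of the step, in the same order of levels. What do we find between reactant and product? We start from a reaction energy of -7.7 kcal/mol in electronic energy between the separate, relaxed molecules of the two sides at B3LYP-D3(BJ)/def2-SVP in the gas phase. Beside it stands a reaction energy of -8.9 kcal/mol in electronic energy between the separate, relaxed molecules of the two sides at B3LYP-D3(BJ)/def2-TZVP//B3LYP-D3(BJ)/def2-SVP in the gas phase. The third basis set brings a reaction energy of -6.4 kcal/mol in electronic energy between the separate, relaxed molecules of the two sides at B3LYP-D3(BJ)/6-31G(d)//B3LYP-D3(BJ)/def2-SVP in the gas phase. We add a reaction energy of -6.1 kcal/mol in electronic energy between the separate, relaxed molecules of the two sides at B3LYP/6-31G(d)//B3LYP-D3(BJ)/def2-SVP in the gas phase. The board then carries a reaction energy of -5.0 kcal/mol in electronic energy between the separate, relaxed molecules of the two sides at M06-2X/6-31G(d)//B3LYP-D3(BJ)/def2-SVP in the gas phase. At the bottom we write a reaction energy of -3.3 kcal/mol in electronic energy between the separate, relaxed molecules of the two sides at PBE0-D3(BJ)/def2-SVP//B3LYP-D3(BJ)/def2-SVP in the gas phase.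

Back to the barrier, and to the shifts, level by level. We take the basis sets in turn. Set against B3LYP-D3(BJ)/def2-SVP, B3LYP-D3(BJ)/def2-TZVP//B3LYP-D3(BJ)/def2-SVP moves the barrier, counted from the reactant at its lowest located minimum, by 1.0 kcal/mol, which counts as about the same, both in electronic energy in the gas phase. Then, set against B3LYP-D3(BJ)/def2-SVP, B3LYP-D3(BJ)/6-31G(d)//B3LYP-D3(BJ)/def2-SVP moves the barrier, counted from the reactant at its lowest located minimum, by 0.1 kcal/mol, which counts as about the same, both in electronic energy in the gas phase. Now the remaining levels: set against B3LYP-D3(BJ)/def2-SVP, B3LYP/6-31G(d)//B3LYP-D3(BJ)/def2-SVP moves the barrier, counted from the reactant at its lowest located minimum, by 0.5 kcal/mol, which counts as about the same, both in electronic energy in the gas phase. Next, set against B3LYP-D3(BJ)/def2-SVP, M06-2X/6-31G(d)//B3LYP-D3(BJ)/def2-SVP raises the barrier, counted from the reactant at its lowest located minimum, by 3.9 kcal/mol, both in electronic energy in the gas phase. Finally, set against B3LYP-D3(BJ)/def2-SVP, PBE0-D3(BJ)/def2-SVP//B3LYP-D3(BJ)/def2-SVP raises the barrier, counted from the reactant at its lowest located minimum, by 2.5 kcal/mol, both in electronic energy in the gas phase.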